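Take only what the drawing guarantees: `C1(=O)[C@H]2[C:8](=[CH2:6])C(O[C@H]2[C@H](O1)CCCCCC)=O.C[C:5](C)C>>C(CCC)CC[C@H]1OC(=O)[C@@H]2[C@H]1OC([C:8]2[CH2:6][C:5](C)(C)C)=O`. C6 is a methylene carbon with two hydrogens, joined by a double bond to C8. C8 has two further neighbours, a carbonyl carbon of an ester group and a ring-fusion carbon with one hydrogen. C5 is the central carbon of the tert-butyl radical and bears three methyl groups. The substrate holds two fused five-membered rings, each a cyclic ester, and one of them carries a hexyl chain. In kind, the step is an attack of a carbon radical at the methylene end of an alkene that bears a carbonyl group. One bond forms, C6-C5, and C6-C8 becomes single. In the product as drawn, the unpaired electron sits on C8, next to the carbonyl carbon.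

What has to be known next? A sceptic asks for geometry ahead of any energy. How far apart are C6 and C5 in the transition structure? The optimised saddle point shows C6-C5 of length 2.35 Å in the transition state, against C6-C5 at 1.56 Å at the end of the path. And what of the double bond? The three pictures give C6-C8 of length 1.32 Å at the start of the path, C6-C8 at 1.35 Å at the saddle and C6-C8 at 1.48 Å at the product end of the path.

Now the energies: how large is the barrier, and where does the step finish? For these, numbers mean gas-phase free energy (low modes treated after Grimme, 298 K, 1 atm), measured from the complex of the two partners. The source of both energies and geometries is a neural network potential named OrbMol v2. The climb comes out as a 3.5 kcal/mol barrier. For the whole step, the calculation finds a -19.9 kcal/mol reaction energy, between the minima at either end. The start is one located arrangement of the partners, in one conformer, which need not be the lowest. The potential imitates ωB97M-V/def2-TZVPD.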